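Take the drawing at the reactant end of the path, where the two partners are still separate molecules: `[CH:3]#[N+:4][S-:9].C[C:8](C)=[CH:1]c1ccncc1>>C[C:8]1(C)[CH:3]=[N:4][S:9][C@H:1]1c1ccncc1`.

The left-hand partner is a short chain of three heavy atoms. C3 carries one hydrogen and a triple bond to N4, and N4 is bonded to S9. The drawing puts a formal plus charge on N4 and a formal minus charge on S9. The other partner is an alkene with its double bond between C8 and C1. C8 carries two methyl groups, and C1 carries one hydrogen and a pyridine ring, attached at the carbon opposite the ring nitrogen.

As drawn, from left to right, this step is a 1,3-dipolar cycloaddition of a nitrile sulfide to an alkene.

Now read the right-hand side. A five-membered ring has appeared, running C8, C3, N4, S9, C1 and back to C8. Two bonds form to make it, C3-C8 and S9-C1. C8-C1 drops to a single bond. C3-N4 is drawn triple on the left and double on the right, and the formal charges on N4 and S9 are gone. The two methyl groups stay on C8 and the pyridine ring stays on C1. Each end of the chain meets one end of the alkene, so C3 has to find C8 and S9 has to find C1.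

On the numbers that follow, the level is B3LYP-D3(BJ)/def2-SVP in the gas phase and the energies are given in electronic energy, unless something else is named; a barrier is counted from the complex of the two partners. On the bonds, the bond orders are of Wiberg's kind, in the IAO basis.

The two gaps to watch are C3 to C8 and S9 to C1. 1% into the stretch of the path in which the bonds change, the electronic energy at B3LYP-D3(BJ)/def2-SVP in the gas phase stands at 9.4 kcal/mol above the complex of the two partners; C3-C8 is 2.61 Å long (bond order 0.05), S9-C1 is 3.07 Å long (0.05).

How high is the climb for this pair? The calculation gives a 14.0 kcal/mol barrier in electronic energy above the complex of the two partners at B3LYP-D3(BJ)/def2-SVP in the gas phase. Beside it stands an 18.4 kcal/mol barrier in electronic energy above the complex of the two partners at ωB97M-V/def2-TZVP//B3LYP-D3(BJ)/def2-SVP in the gas phase.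

Where on the path does the transition state lie? The transition state lies at 23% of the stretch of the path in which the bonds change, and judged by how far the bond changes have come, the transition state is early.

Do C3-C8 and S9-C1 change together or one after the other? Along the path the bonds change in one stage. Taking each bond on its own, C3-C8 is half changed at 33% of the stretch of the path in which the bonds change, and S9-C1 is half changed at 46% of that stretch.

Look once more at the same two bonds, C3-C8 and S9-C1. 97% into the stretch of the path in which the bonds change, the electronic energy at B3LYP-D3(BJ)/def2-SVP in the gas phase stands at 26.0 kcal/mol below the complex of the two partners; C3-C8 is 1.53 Å long (bond order 0.96), S9-C1 is 2.11 Å long (0.84).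

At 97% of that stretch the path is not yet at its end: the energy there lies 9.2 kcal/mol above the minimum at the product end of the path. For the step as a whole, the calculation finds a reaction energy in electronic energy between the minima at the two ends of the path at B3LYP-D3(BJ)/def2-SVP in the gas phase that comes to -35.2 kcal/mol. On the same geometries the more reliable ωB97M-V/def2-TZVP gives this step a reaction energy of -44.5 kcal/mol.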